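Here is the reaction as drawn, and your eye goes straight to the groups on and next to the reacting atoms: `Br[C:5](=[CH2:8])[CH:4]=[O:6].CCO[CH:1]=[CH2:7]>>CCO[C@@H:1]1[O:6][CH:4]=[C:5](Br)[CH2:8][CH2:7]1`. As drawn, from left to right, this step is a hetero-Diels-Alder reaction of a heterodiene with an alkene.

What do you have on the left? The first molecule, `[CH2:8]=[C:5](Br)[CH:4]=[O:6]`, is a three-carbon aldehyde. C4 is the aldehyde carbon, doubly bonded to O6 and bearing one hydrogen. Next to it stands C5, which bears the bromine and is doubly bonded to C8, a methylene end. Read along the chain and you have O6, C4, C5, C8: two double bonds joined by the single bond C5-C4. That chain is the heterodiene. The second molecule, `[CH2:7]=[CH:1]OCC`, is the alkene. Its double bond runs between C1 and C7. C1 bears one hydrogen and the oxygen of an ethoxy group, and C7 is a methylene end with nothing else on it. So the bromine stands on an inner atom of the chain, and the ethoxy oxygen stands directly on an alkene carbon.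

Which bonds change? Two bonds form, and they join the ends of the chain to the alkene: C8-C7 forms, and O6-C1 forms. C4-O6 drops to a single bond, C8-C5 drops to a single bond, and C7-C1 drops to a single bond. C5-C4 rises to a double bond.

And what is new in the product, `CCO[C@H:1]1[CH2:7][CH2:8][C:5](Br)=[CH:4][O:6]1`? You now have a six-membered ring of five carbons and one oxygen. C1 bears the ethoxy group and the ring oxygen O6, and it is drawn as a stereocentre. C5 keeps the bromine and now has its double bond to C4.

Gas phase, electronic energies, barriers from the separated molecules; the geometries come from B3LYP-D3(BJ)/def2-SVP. This step's numbers are for its exo transition state, which lies above the endo one. +3.9 kcal/mol: by so much this step's barrier moves from B3LYP-D3(BJ)/def2-SVP, 8.1 kcal/mol, to B3LYP-D3(BJ)/def2-TZVP, 12.0 kcal/mol. The class's own record, 153 steps computed alike: a median move of +3.8 kcal/mol, eight of ten from +3.0 kcal/mol to +4.5 kcal/mol: this step lies inside that span. Add the class's median to a barrier at B3LYP-D3(BJ)/def2-SVP: in eight of ten or more of these steps the sum lay within 0.8 kcal/mol of the barrier at B3LYP-D3(BJ)/def2-TZVP; on a next step of the class allow for as much. Held against this step: the sum, 11.9 kcal/mol, lies 0.1 kcal/mol from the barrier at B3LYP-D3(BJ)/def2-TZVP, 12.0 kcal/mol: inside the allowance.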